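The forecaster could see the structures and the bonds that change, along with the level, the medium and the question; the numbers of the calculation stayed hidden from it. The step in front of it was `C/[CH:5]=[CH:4]/[CH:3]=[CH:2]/C.C[C:1]#[C:6]C=O>>C[C@H:5]1[CH:4]=[CH:3][C@@H:2](C)[C:6](C=O)=[C:1]1C`. Partner A is `C/[CH:5]=[CH:4]/[CH:3]=[CH:2]/C`, which bears C2, C3, C4 and C5, and partner B is `C[C:1]#[C:6]C=O`, which bears C1 and C6.

The step drawn here, read from left to right, is a Diels-Alder reaction with an alkyne as the dienophile. Turning an acyl group about its bond to the alkyne carbon can give more than one saddle point, and only one of them is given here, so its barrier is not shown to be the lowest; a check of eight reactions of amide, aldehyde, trifluoromethyl ketone and diester alkynes (b3lyp-d3bj with def2-svp, up to five starts each) found two to four, the two lowest about the same in height on six, close on two.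

What can be read off the drawing? Partner A is a chain of four carbons, C2 to C5, with a methyl group on each end. Partner B has a triple bond between C1 and C6, with a methyl group on C1 and an aldehyde on C6. C5-C1 and C2-C6 form, and the product has a six-membered ring. C4-C3 rises to a double bond, while C5-C4 and C3-C2 drop to single bonds. C1-C6 drops to a double bond inside the ring.

What should these structures promise? The forecaster reasoned that the two methyl groups would raise the filled frontier orbital of partner A. It reasoned that the aldehyde would lower the empty frontier orbital of partner B and polarise the triple bond. C1 was expected to carry the larger coefficient and to be the preferred site of first attack. The forecaster thought the methyl group on C1 would work slightly against this, but it judged that the carbonyl effect should dominate. C5-C1 was therefore expected to be the more advanced bond, with C2-C6 lagging. The forecaster assumed that the linear alkyne would bend only gradually, and it guessed a length for each forming bond on that ground. The forecaster judged that one aldehyde and two methyl groups would activate the partners only in part, and it guessed a figure for the barrier from that. The forecaster expected the pi bonds to be only partly reorganised, and it concluded that the transition state would be central.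

How high is the climb? Unless something else is named, barriers are counted from the separated molecules and given in electronic energy, in the gas phase, at ωB97M-V/def2-TZVP//B3LYP-D3(BJ)/def2-SVP. One set of structures, the saddle point and the minima on both sides as optimised at B3LYP-D3(BJ)/def2-SVP, gives a barrier in electronic energy above the separated molecules in the gas phase of 15.2 kcal/mol at B3LYP-D3(BJ)/def2-SVP, 18.2 kcal/mol at B3LYP-D3(BJ)/def2-TZVP, 19.0 kcal/mol at M06-2X/6-31G(d), 23.0 kcal/mol at ωB97X-D/def2-TZVP and 22.3 kcal/mol at ωB97M-V/def2-TZVP. The blind forecast of 20.0 kcal/mol for the barrier in electronic energy above the separated molecules at ωB97M-V/def2-TZVP//B3LYP-D3(BJ)/def2-SVP in the gas phase came out 2.3 kcal/mol too low. The whole step comes with a -60.8 kcal/mol reaction energy at ωB97M-V/def2-TZVP//B3LYP-D3(BJ)/def2-SVP in the gas phase, in electronic energy, between the separate, relaxed molecules of the two sides.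

How long are the forming bonds at the top of that climb? The optimised structure has a C5-C1 distance of 2.10 Å at the transition state. The forecast of 2.17 Å for C5-C1 came out 0.07 Å too long, which counts as a hit. For the bond to the carbon that bears the aldehyde, the calculation has a C2-C6 distance of 2.53 Å. The forecast of 2.35 Å for C2-C6 came out 0.18 Å too short. Both bonds then run on to a C5-C1 distance of 1.52 Å at the product end of the path and a C2-C6 distance of 1.52 Å.

The last question is the look of the transition state, and it needs a measure of bonding beside the distances. Bond orders are Wiberg bond orders in the IAO basis and charges are IAO charges, at B3LYP-D3(BJ)/def2-SVP. The path runs in one stage, and along the path C5-C1 changes before C2-C6. The two forming bonds carry a bond order of 0.41 for C5-C1 at the transition state and a bond order of 0.20 for C2-C6. Among the carbons of partner A, the same structure has a bond order of 1.36 for C4-C3, a bond order of 1.43 for C5-C4 and a bond order of 1.54 for C3-C2. Partner B contributes a bond order of 2.32 for C1-C6. The calculation also assigns a synchronicity of 0.66 at the transition state. The two forming bonds have made 30% of their change in bond order on average at the transition state. The blind forecast that the transition state would be central does not hold: this is an early transition state.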